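`O=c1o[cH:2][cH:1][c:9](C(F)(F)F)[cH:5]1.CO[C:7]#[CH:6]>>CO[C:7]1=[CH:6][C@@H:2]2OC(=O)[C@H:5]1[C:9](C(F)(F)F)=[CH:1]2`

`O=c1o[cH:2][cH:1][c:9](C(F)(F)F)[cH:5]1.CS[C:7]#[CH:6]>>CS[C:7]1=[CH:6][C@H:2]2OC(=O)[C@@H:5]1[C:9](C(F)(F)F)=[CH:1]2`

The two reactions shown share their class: either one, taken from left to right as drawn, is a Diels-Alder reaction of a 2-pyrone with an alkyne.

What stays the same in both reactions is the pyrone on the left-hand side: a ring of the ring oxygen, the carbonyl carbon, C2, C1, C9 and C5, with a trifluoromethyl group on C9. Its partner is a terminal alkyne, with hydrogen on C6 and the varied group on C7. On the right-hand side of each reaction stands one bicyclic molecule, in which C2 and C5 are joined by three bridges of two atoms each: the ring oxygen with the carbonyl carbon, C6 with C7, and C1 with C9. The right-hand side has two bonds that the left-hand side lacks, C5-C7 and C2-C6, in the methoxy member and the methylthio member alike. No connection between atoms is gone. C1-C2 and C5-C9 drop to single bonds, C9-C1 rises to a double bond, and C7-C6, a triple bond on the left-hand side, is a double bond on the right-hand side. The one group changed from one member to the other is the substituent on C7: methoxy in the methoxy member, methylthio in the methylthio member. On the left-hand side it sits on an alkyne carbon and on the right-hand side on a ring carbon, directly on C7 both times, an atom whose bonds change.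

The level B3LYP-D3(BJ)/def2-SVP and electronic energy are common to the four reaction energies; reactants and products keep their gas-phase structures, and the solvent model is applied to these in a single-point calculation; right-hand side less left-hand side, taken between the separate, relaxed molecules of the two sides: that is either member's reaction energy; a difference of 1.0 kcal/mol or less is too close to call; above that, the lower reaction energy is the more negative or less positive one.

Taken in the gas phase, the reaction energy is -50.1 kcal/mol in the methoxy member's case and -42.9 kcal/mol in the methylthio member's, so that the methoxy member lies 7.2 kcal/mol lower.

In a conductor-like polarizable continuum model of toluene, -49.2 kcal/mol is computed as the reaction energy of the methoxy member, -42.4 kcal/mol as that of the methylthio member; the methoxy member's reaction energy is the lower of the two, by 6.8 kcal/mol.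

Run the methylthio member's reaction forwards and the methoxy member's backwards, on paper: the energy of that exchange is the methylthio member's reaction energy less the methoxy member's.

From the gas phase to the conductor-like model of toluene, +0.9 kcal/mol is the shift of the methoxy member's reaction energy and +0.5 kcal/mol that of the methylthio member's; that takes the difference from +7.2 kcal/mol to +6.8 kcal/mol: a change of 0.4 kcal/mol.

For this class the count runs over 533 pairs, which draw on 315 reactions: the median shift of a reaction energy is 1.1 kcal/mol in size, the median change of a difference 0.3 kcal/mol; eight in ten differences change by 0.5 kcal/mol or less; 414 pairs can be ranked in the gas phase, and in the conductor-like model of toluene the ranking is unchanged in 395, reversed in none and lost, as too close, in 19; this pair is part of that count.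

Given a further pair from this class, the difference in the conductor-like model of toluene can be put equal to the one in the gas phase, a rule that is off by 0.5 kcal/mol or less eight times out of ten; of the 414 ranked pairs the ranking survives in 395; one reaction energy alone shifts by 1.1 kcal/mol in the median, at least double the 0.3 kcal/mol of a difference; whether the continuum model is right in itself, these counts do not say.

The rule, applied to this pair, misses by 0.4 kcal/mol, within the 0.5 kcal/mol allowed; the ranking is the same both times: the methoxy member lies lower in the gas phase and in the conductor-like model of toluene.

How often such an estimate holds was counted on some computed cases of the class; for further cases it may hold less often.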